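What exactly changes in this molecule when it rearranges, and how firm is the barrier of the step?

Start with the drawing, `CC[C@H:7]([C:8]#[CH:2])[O:1][CH:6]=[CH2:9]>>CC[CH:7]=[C:8]=[CH:2][CH2:9][CH:6]=[O:1]`, and read the left side. It is an ether with O1 at its centre. On one side O1 carries a vinyl group: C6 bears one hydrogen, C9 is a methylene end, and a double bond joins them. On the other side O1 carries C7, a stereocentre as drawn, which bears one hydrogen, an ethyl group and an ethynyl group. In that ethynyl group C8 bears no hydrogen and is triply bonded to C2, the terminal carbon with its one hydrogen. Trace the chain from end to end and you pass C9, C6, O1, C7, C8 and C2.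

The step drawn here, read from left to right, is a propargyl Claisen-type [3,3]-sigmatropic rearrangement to an allene.

Now take the bonds in turn. C9-C2 forms, joining the two ends of that chain. O1-C7 breaks, and the oxygen parts from the carbon that carries the ethyl group. C6-O1 rises to a double bond, and C9-C6 drops to a single bond. C7-C8 rises to a double bond, and C8-C2 drops to a double bond. At the saddle point the reacting atoms form a ring of six atoms.

What is new in the product, `CC[CH:7]=[C:8]=[CH:2][CH2:9][CH:6]=[O:1]`, is an aldehyde group at C6, with C9 now a methylene link between that group and C2, and an allene running through C7, C8 and C2. Its end C7 bears the ethyl group and one hydrogen.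

Gas phase, electronic energies, barriers from the reactant at its lowest located minimum; the geometries come from B3LYP-D3(BJ)/def2-SVP.

This step's barrier is 32.1 kcal/mol at M06-2X/def2-TZVP and 31.1 kcal/mol at ωB97M-V/def2-TZVP: it moves by -1.0 kcal/mol.

The 112 steps of its class computed alike show -1.2 kcal/mol in the median for that change, eight of ten between -1.8 kcal/mol and -0.9 kcal/mol: this step lies inside that span.

What to allow for on a next step of this class computed alike: 0.6 kcal/mol around the barrier at M06-2X/def2-TZVP with the class's median added, as in eight of ten or more of these steps.

For this step the sum is 30.9 kcal/mol and the barrier at ωB97M-V/def2-TZVP 31.1 kcal/mol: 0.2 kcal/mol apart, within the allowance; taken as it is, the barrier at M06-2X/def2-TZVP misses that at ωB97M-V/def2-TZVP by 1.0 kcal/mol; this step is itself among the 112 steps counted.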